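`Cc1ccc([C@@H:6]([O:4][C:3](C)=[O:8])[CH3:7])cc1`

Notes to self on H7-O8, H7-C7 and C6-O4, the three bonds made or broken in `Cc1ccc([C@@H:6]([O:4][C:3](C)=[O:8])[CH3:7])cc1>>C[C:3]([OH:8])=[O:4].Cc1ccc([CH:6]=[CH2:7])cc1`. As drawn, from left to right, this step is an ester pyrolysis (syn elimination of an acid from a carboxylic or carbonic ester).

Left side first, one molecule: the acetate ester of a secondary benzylic alcohol. C6 is the carbon on the alcohol side. It carries one hydrogen, the methyl carbon C7, the ester oxygen O4 and an aromatic ring, and that ring has a methyl group para to C6. As drawn, C6 is a stereocentre. C7 carries three hydrogens, and H7 is one of them. O4 links C6 to the acyl carbon C3. C3 bears a methyl group of its own and the carbonyl oxygen O8, which has no other bond as drawn.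

Now the bond list. H7-O8 forms, the one new bond. H7-C7 breaks. C6-O4 breaks. C7-C6 rises to a double bond. O4-C3 rises to a double bond. C3-O8 drops to a single bond. The aromatic ring and the two methyl groups off the reacting atoms stay as drawn, with no bond of theirs on the list. At the saddle point, H7, C7, C6, O4, C3 and O8 form a ring of six atoms.

The right side has two molecules. One is acetic acid, with the former H7 now on O8 and O4 as its carbonyl oxygen. The other is a styrene with a new double bond between C6 and C7: C6 bears one hydrogen and the aromatic ring and is a stereocentre no more, and C7 is a terminal methylene end.

Both barriers count from the reactant at its lowest located minimum, at B3LYP-D3(BJ)/def2-SVP in the gas phase, with geometries and harmonic frequencies of that level; in this class one molecule passes through the saddle point. Vibrations keep half a quantum each even at absolute zero: the zero-point energy; its change on the way to the saddle point goes into the barrier. 42.3 kcal/mol in electronic energy, 38.1 kcal/mol with zero-point energy: a correction of -4.2 kcal/mol. 208 reactions of the class are counted: their median correction is -4.7 kcal/mol, and four of five run from -5.1 kcal/mol to -4.2 kcal/mol. Among these reactions a correction of -4.7 kcal/mol brought the electronic barrier to the one with zero-point energy, within a margin of 0.5 kcal/mol, in at least four cases in five. Here: 37.6 kcal/mol with the median correction, 38.1 kcal/mol by the calculation: 0.5 kcal/mol apart, inside the margin.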